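`[CH:4]#[N+:1][S-:2].CC(=O)O[C:3]1=[CH:9]CCCC1>>CC(=O)O[C@:3]12CCCC[C@H:9]1[S:2][N:1]=[CH:4]2`

`[CH:4]#[N+:1][S-:2].N#CC[C:3]1=[CH:9]CCCC1>>N#CC[C@:3]12CCCC[C@H:9]1[S:2][N:1]=[CH:4]2`

The two reactions drawn here belong to one class: read from left to right, each is a 1,3-dipolar cycloaddition of a nitrile sulfide to an alkene.

Same in both: the nitrile sulfide `[CH:4]#[N+:1][S-:2]`, a chain of the three atoms C4, N1 and S2, with a hydrogen on C4, a formal plus charge on N1 and a formal minus charge on S2. Same too: the six-membered carbon ring of the alkene, with its double bond C3-C9 and a hydrogen on C9. The first reaction drawn is the acetoxy member, the second the cyanomethyl member. In each, two bonds form: C4-C3 and S2-C9. No bond breaks outright. C3-C9 drops to a single bond, and C4-N1, triple as drawn in the nitrile sulfide, is a double bond in the product.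

The one change is the group on C3. In the acetoxy member, `CC(=O)O[C:3]1=[CH:9]CCCC1`, the ester oxygen of an acetoxy group is bonded to C3. In the cyanomethyl member, `N#CC[C:3]1=[CH:9]CCCC1`, a methylene carbon bearing a cyano group is bonded to C3. Either way the group sits directly on a reacting atom, at the alkene end that takes the new bond to C4.

The products are `CC(=O)O[C@@:3]12[CH:4]=[N:1][S:2][C@@H:9]1CCCC2` and `N#CC[C@@:3]12[CH:4]=[N:1][S:2][C@@H:9]1CCCC2`. Each has a new five-membered ring of C3, C4, N1, S2 and C9, fused to the six-membered carbon ring along C3-C9, with the group still on C3.

Gaps of 1.0 kcal/mol or less are left uncalled; both members' barriers are counted from the separated molecules; all barriers here are electronic energies from one level, B3LYP-D3(BJ)/def2-SVP; no structure is optimised anew in the solvent model: the geometries are the gas-phase ones.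

In the gas phase the barrier is 6.3 kcal/mol for the acetoxy member and 5.9 kcal/mol for the cyanomethyl member: the two lie 0.4 kcal/mol apart, too close to call.

In a conductor-like polarizable continuum model of acetonitrile the calculation gives 10.4 kcal/mol for the acetoxy member and 9.3 kcal/mol for the cyanomethyl member; between the two lies a gap of 1.1 kcal/mol, the cyanomethyl member being the lower.

The acetoxy member's barrier moves by +4.1 kcal/mol from the gas phase to the conductor-like model of acetonitrile, the cyanomethyl member's by +3.4 kcal/mol; the gap, the cyanomethyl member's barrier less the acetoxy member's, goes from -0.4 kcal/mol to -1.1 kcal/mol: a move of 0.7 kcal/mol.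

Over 522 counted pairs, made of 364 reactions of this class, a barrier's move has a median size of 2.9 kcal/mol, a gap's move one of 0.6 kcal/mol, and eight of ten gaps move by no more than 1.2 kcal/mol; among the 284 pairs with a called gap in the gas phase the order is the same in the conductor-like model of acetonitrile for 235, the other way round for 1 and too close to call for 48; this pair is one of those counted.

Where a further pair of the class comes in, the gap in the conductor-like model of acetonitrile is usually found within 1.2 kcal/mol of the gap in the gas phase; a barrier by itself moves by 2.9 kcal/mol in the median, at least twice as far as a gap (0.6 kcal/mol); these numbers are on the change of medium alone, not on how true the continuum model is.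

With 0.7 kcal/mol, the move of this pair's gap lies within the 1.2 kcal/mol that eight of ten keep; too close to call in the gas phase, the pair's order is called in the conductor-like model of acetonitrile: the cyanomethyl member has the lower barrier.

How often such an estimate holds was counted on some computed cases of the class; for further cases it may hold less often.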